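`O[C:1](O)=[O:7].C[C:2](N)=[O:5]`

Two new bonds have to be made in this step, C2-O7 and O5-C1. Two further changes belong to the same step: C2-O5 drops to a single bond, and C1-O7 drops to a single bond. One partner is `[O:7]=[C:1](O)O`, whose carbon C1 carries two hydroxyl groups and the doubly bonded O7. The other is `C[C:2](N)=[O:5]`, whose carbon C2 carries a methyl group, an amino group and the doubly bonded O5. Each of these two oxygens stays on its own carbon and takes on a bond to the carbon of the other molecule. The product `C[C:2]1(N)[O:7][C:1](O)(O)[O:5]1` has a four-membered ring of C2, O7, C1 and O5, with the methyl and amino groups on C2 and the two hydroxyl groups on C1. At the saddle point the reacting atoms form a ring of four atoms.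

The saddle point and the minima on both sides were optimised at B3LYP-D3(BJ)/def2-SVP in gas phase, and every other level named here is a single point on those structures. How high is the saddle point, and how far does the number differ from level to level? Throughout, the level is B3LYP-D3(BJ)/def2-SVP in the gas phase and the energies are given in electronic energy, unless something else is named; a barrier is counted from the separated molecules. The step faces a barrier in electronic energy above the separated molecules at B3LYP-D3(BJ)/def2-SVP in the gas phase that comes to 40.3 kcal/mol. The next level keeps the basis set and leaves out the dispersion term. On the same structures the calculation arrives at a barrier in electronic energy above the separated molecules at B3LYP/def2-SVP//B3LYP-D3(BJ)/def2-SVP in the gas phase that comes to 44.5 kcal/mol. What does the dispersion term do to the barrier? At B3LYP-D3(BJ)/def2-SVP, in electronic energy, the D3(BJ) dispersion term lowers the barrier, counted from the separated molecules, by 4.2 kcal/mol.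

Two further levels remain, and each differs from the optimisation's level in functional and in basis set. The first of them assigns the step a barrier in electronic energy above the separated molecules at M06-2X/def2-TZVP//B3LYP-D3(BJ)/def2-SVP in the gas phase that comes to 41.0 kcal/mol. How far does this lie from the number on which the text began? Set against B3LYP-D3(BJ)/def2-SVP, M06-2X/def2-TZVP//B3LYP-D3(BJ)/def2-SVP moves the barrier, counted from the separated molecules, by 0.7 kcal/mol, which counts as about the same, both in electronic energy in the gas phase. The remaining level assigns the step a barrier in electronic energy above the separated molecules at ωB97M-V/def2-TZVP//B3LYP-D3(BJ)/def2-SVP in the gas phase that comes to 40.1 kcal/mol. The same question applies here. Set against B3LYP-D3(BJ)/def2-SVP, ωB97M-V/def2-TZVP//B3LYP-D3(BJ)/def2-SVP moves the barrier, counted from the separated molecules, by 0.2 kcal/mol, which counts as about the same, both in electronic energy in the gas phase.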